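In `FC(F)(F)[C:9]#[N+:6][S-:3]` a trifluoromethyl group sits on C9. C9 is joined by a triple bond to N6, which bears the formal positive charge, and N6 is joined to S3, which bears the formal negative charge. The trifluoromethyl group is the only substituent on this chain of three atoms, and it stands at the carbon end. The other partner is `C1CC[C:1](=[O:4])C1`. Its ring holds five carbon atoms. C1 is one of them; it carries O4 by a double bond, and its two neighbours in the ring are methylene groups.

Drawn as one step, the reaction is `FC(F)(F)[C:9]#[N+:6][S-:3].C1CC[C:1](=[O:4])C1>>FC(F)(F)[C:9]1=[N:6][S:3][O:4][C:1]12CCCC2`. The step drawn here, read from left to right, is a 1,3-dipolar cycloaddition of a nitrile sulfide to a carbonyl group. This way round is computed here as a rival to the other one; whether partners of these two kinds take it in an experiment is not said here.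

Two bonds form, C9-C1 and S3-O4. C1-O4 drops to a single bond. C9-N6 is drawn triple on the left and double on the right. The new ring runs through C9, N6, S3, O4 and C1, and C1 stays a member of its carbon ring as well, so the two rings share that one atom. The trifluoromethyl group stays on C9, and the formal charges on N6 and S3 are gone in the drawn product. What the drawing leaves open is the course of the path between its two ends.

Numbers enter here, and two conventions with them. Barriers are counted from the complex of the two partners; unless something else is named they are given in electronic energy, in the gas phase, at B3LYP-D3(BJ)/def2-SVP. Bond orders are Wiberg bond orders in the IAO basis. Where along the path does the transition state lie? The transition state lies at 45% of the stretch of the path in which the bonds change.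

The forming bonds are C9-C1 and S3-O4. How far have these two bonds come at the transition state? The two forming bonds have made 38% of their change in bond order at the transition state, on average: by that measure (under 40% early, over 60% late) it is early; where it lies on the way, in per cent of the stretch, is another measure.

The height of that saddle point is the next matter. How high is the barrier? The calculation finds a barrier in electronic energy above the complex of the two partners at B3LYP-D3(BJ)/def2-SVP in the gas phase that comes to 21.3 kcal/mol. Beside it stands a barrier in electronic energy above the complex of the two partners at ωB97M-V/def2-TZVP//B3LYP-D3(BJ)/def2-SVP in the gas phase that comes to 23.0 kcal/mol. The path has a single stage.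

The atoms to look at along the path are C9 and C1 on one side, S3 and O4 on the other. 51% into the stretch of the path in which the bonds change, the electronic energy at B3LYP-D3(BJ)/def2-SVP in the gas phase stands at 20.7 kcal/mol above the complex of the two partners; C9-C1 is 1.96 Å long (bond order 0.52), S3-O4 is 2.36 Å long (0.35).

C9, C1, S3 and O4 are again the atoms to look at. 100% into that stretch the energy stands at -6.5 kcal/mol; C9-C1 is 1.56 Å long (bond order 0.95), S3-O4 is 1.90 Å long (0.79). At 100% of that stretch the path is not yet at its end: the energy there lies 8.1 kcal/mol above the minimum at the product end of the path. The step comes out with a -14.6 kcal/mol reaction energy in electronic energy between the minima at the two ends of the path at B3LYP-D3(BJ)/def2-SVP in the gas phase. With the geometries unchanged, a better level, ωB97M-V/def2-TZVP, gives this step a reaction energy of -28.6 kcal/mol.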